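At the reactant end of the path stands `FC(F)(F)[N+:2]([BH3-:7])=[CH2:8]`. Its nitrogen, N2, carries a formal positive charge and has three partners: the carbon of the trifluoromethyl group, the boron B7, and the methylene carbon C8, to which it is joined by a double bond. B7 carries a formal negative charge and three hydrogens, one of which is named H7. C8 carries two hydrogens. The whole step as drawn is `FC(F)(F)[N+:2]([BH3-:7])=[CH2:8]>>FC(F)(F)[N:2]([BH2:7])[CH3:8]`. As drawn, from left to right, this step is a hydride shift from boron to carbon in the Lewis adduct of a borane and an imine. The step starts from the Lewis adduct of the borane and the imine, and the B-N bond stays; this calculation treats that adduct alone, in the gas phase.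

Comparing the two sides of the drawing fixes the bonds in question. Every atom on the left stands on the right, and nothing enters or leaves. H7-C8 forms and B7-H7 breaks, and C8-N2 drops to a single bond. On the right-hand side C8 therefore bears three hydrogens and B7 two, and neither N2 nor B7 has a formal charge left. B7 and C8 are both bonded to N2, so H7 moves between two neighbours of the same nitrogen. The trifluoromethyl group stands on N2 on both sides. The drawing leaves three matters open: where the transition state lies on the path, how high it stands, and how far the bonds H7-C8 and B7-H7 have changed at that point.

The level is B3LYP-D3(BJ)/def2-SVP in the gas phase and the energies are given in electronic energy, unless something else is named; a barrier is counted from the minimum at the reactant end of the path. For the changes in bonding, the bond orders are of Wiberg's kind, in the IAO basis. Where does the transition state lie? The transition state comes at 7% of the stretch of the path in which the bonds change. The atoms to look at there are H7, B7 and C8: at 7% of the stretch of the path in which the bonds change the electronic energy at B3LYP-D3(BJ)/def2-SVP in the gas phase is 21.5 kcal/mol above the minimum at the reactant end of the path, with H7-C8 at 2.14 Å (bond order 0.06), B7-H7 at 1.24 Å (0.87). How high is that barrier? The calculation gives a barrier in electronic energy above the minimum at the reactant end of the path at B3LYP-D3(BJ)/def2-SVP in the gas phase that comes to 21.5 kcal/mol, and beside it stands a barrier in electronic energy above the minimum at the reactant end of the path at ωB97M-V/def2-TZVP//B3LYP-D3(BJ)/def2-SVP in the gas phase that comes to 20.6 kcal/mol. How far have the two bonds come in bond order at this saddle point? The two forming and breaking bonds have made 8% of their change in bond order at the transition state, on average: by that measure (under 40% early, over 60% late) it is early; where it lies on the way, in per cent of the stretch, is another measure. The path runs in one stage. Then, for H7-C8 and B7-H7 once more, at 96% of the stretch of the path in which the bonds change the electronic energy at B3LYP-D3(BJ)/def2-SVP in the gas phase is 13.3 kcal/mol below the minimum at the reactant end of the path, with H7-C8 at 1.12 Å (bond order 0.88), B7-H7 at 1.99 Å (0.05). At 96% of that stretch the path is not yet at its end: the energy there lies 27.8 kcal/mol above the minimum at the product end of the path. The step has a reaction energy in electronic energy between the minima at the two ends of the path at B3LYP-D3(BJ)/def2-SVP in the gas phase that comes to -41.1 kcal/mol.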